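Which of the two new bonds comes first when the two molecules below join, the one to oxygen or the one to nitrogen? The reaction as drawn is `C1C[N+:8]([O-:5])=[CH:7]C1.CC/[CH:1]=[N:9]/C>>CC[C@H:1]1[O:5][N:8]2CCC[C@H:7]2[N:9]1C`. As drawn, from left to right, this step is a 1,3-dipolar cycloaddition of a nitrone to an imine. Partner A is `[O-:5][N+:8]1=[CH:7]CCC1`, which bears O5, C7 and N8, and partner B is `CC/[CH:1]=[N:9]/C`, which bears C1 and N9.

Partner A is a five-membered ring in which N8 carries a formal positive charge and O5 a formal negative charge, and a double bond joins N8 to C7. C7 bears one hydrogen and a ring methylene group. Partner B has a double bond between C1 and N9; C1 bears an ethyl group and one hydrogen, and N9 bears a methyl group. Comparing the two sides of the reaction, two bonds form: C7-N9 and O5-C1. C7-N8 drops to a single bond, and N9-C1 drops to a single bond. O5-N8 is drawn single on both sides. The product contains a new five-membered ring of C1, O5, N8, C7 and N9, and in it C1 and C7 are both stereocentres.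

At the transition state the reacting atoms form a ring of five atoms, in the endo arrangement. The optimised saddle point has a single imaginary frequency of 426i cm-1. Its forming bonds have lengths of 2.02 Å for C7-N9 and 1.95 Å for O5-C1 at the transition state. For comparison, the path ends with a C7-N9 distance of 1.47 Å at the product end of the path and an O5-C1 distance of 1.43 Å.

By bond order is meant the Wiberg bond order in the IAO basis, by charge the IAO charge, at B3LYP-D3(BJ)/def2-SVP. On that measure, the bond order of C7-N9 at the transition state, 0.42, and that of O5-C1, 0.45, are about the same. Of the bonds present in the reactants, the saddle point has a C7-N8 bond order of 1.34 at the transition state, an N9-C1 bond order of 1.44 and an O5-N8 bond order of 1.14. As for progress, C7-N9 has made 44% of its change in bond order, and O5-C1 has made 47% of its change in bond order. O5-C1 and C7-N9 are about equally far along at the transition state, and the transition state is central. Along the path O5-C1 and C7-N9 change together, and along the path the bonds change in one stage.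

Which partner gives electrons to the other? The gap from the HOMO of partner A to the LUMO of partner B at B3LYP-D3(BJ)/def2-SVP, 5.8 eV, is smaller than the gap from the HOMO of partner B to the LUMO of partner A at B3LYP-D3(BJ)/def2-SVP, 6.3 eV. Partner A has given up 0.04 e of charge at the transition state, and partner B has taken up 0.04 e of charge at the transition state.

How high is the climb to this transition state? The setting, unless another is named: free energy (harmonic, 1 M), ωB97M-V/def2-TZVP//B3LYP-D3(BJ)/def2-SVP, the gas phase, with a barrier measured from the separated molecules. The calculation gives a 26.7 kcal/mol barrier at ωB97M-V/def2-TZVP//B3LYP-D3(BJ)/def2-SVP in the gas phase, in free energy (harmonic, 1 M), above the separated molecules. Where does the step end? It closes with a -10.6 kcal/mol reaction energy at ωB97M-V/def2-TZVP//B3LYP-D3(BJ)/def2-SVP in the gas phase, in free energy (harmonic, 1 M), between the separate, relaxed molecules of the two sides.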